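Notes to self on one step, starting from the drawings. First partner, `CC[N+:5](=[CH2:7])[O-:4]`: N5 carries an ethyl group and a formal positive charge, O4 next to it carries a formal negative charge, and C7 is a bare methylene end on N5. Second partner, `Fc1c(F)c(F)c([C:9]#[CH:2])c(F)c1F`: C9 bears the pentafluorophenyl ring, and C2 is the terminal alkyne carbon with its one hydrogen. The whole step as drawn: `CC[N+:5](=[CH2:7])[O-:4].Fc1c(F)c(F)c([C:9]#[CH:2])c(F)c1F>>CC[N:5]1[CH2:7][CH:2]=[C:9](c2c(F)c(F)c(F)c(F)c2F)[O:4]1`.

The step drawn here, read from left to right, is a 1,3-dipolar cycloaddition of a nitrone to an alkyne.

Two bonds form, C7-C2 and O4-C9. C7-N5 drops to a single bond, and C2-C9 drops to a double bond. At the transition state the reacting atoms form a ring of five atoms.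

How high should the climb be? The forecaster reasoned that the linear alkyne would have to bend on the way up, at some cost in energy. It reasoned that the electron-poor arylalkyne should lower the barrier against a plain alkyne, and it expected the ring to twist out of conjugation and give limited help. The forecaster reasoned that trading the triple bond and the polarized nitrogen-carbon double bond for two new single bonds and a ring double bond should release energy. It also expected the five-membered ring to cost little.

Now the numbers, with the convention fixed once: the level is ωB97M-V/def2-TZVP//B3LYP-D3(BJ)/def2-SVP in the gas phase, the energies are given in electronic energy and a barrier is counted from the separated molecules, unless something else is named. The calculation arrives at an 11.4 kcal/mol barrier at ωB97M-V/def2-TZVP//B3LYP-D3(BJ)/def2-SVP in the gas phase, in electronic energy, above the separated molecules. The blind forecast of 15.0 kcal/mol for the barrier in electronic energy above the separated molecules at ωB97M-V/def2-TZVP//B3LYP-D3(BJ)/def2-SVP in the gas phase was 3.6 kcal/mol too high.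

Next question: where does the count start? The two partners also form a complex, and the same saddle point carries a 19.6 kcal/mol barrier at ωB97M-V/def2-TZVP//B3LYP-D3(BJ)/def2-SVP in the gas phase, in electronic energy, above the complex of the two partners.

The gap between the two zeros can be read at the level of the geometries as well. Counted from the complex of the two partners the barrier in electronic energy at B3LYP-D3(BJ)/def2-SVP in the gas phase is 10.8 kcal/mol higher than counted from the separated molecules. One caution: in a basis of this size each partner borrows the other's basis functions once the two are close, which lowers the complex and the transition state by a few kcal/mol against the separated molecules (basis-set superposition).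

Next comes the level of theory, with the geometries left as they stand. The barrier in electronic energy above the separated molecules in the gas phase, always with the saddle point and the minima on both sides as optimised at B3LYP-D3(BJ)/def2-SVP, comes to 4.5 kcal/mol at B3LYP-D3(BJ)/def2-SVP, 11.0 kcal/mol at B3LYP/6-31G(d), 10.5 kcal/mol at M06-2X/6-311+G(d,p), 12.5 kcal/mol at M06-2X/def2-TZVP and 11.4 kcal/mol at ωB97M-V/def2-TZVP. Taking the geometry's own level as the reference, from B3LYP-D3(BJ)/def2-SVP to B3LYP/6-31G(d)//B3LYP-D3(BJ)/def2-SVP the barrier, counted from the separated molecules, rises by 6.5 kcal/mol; both barriers are in electronic energy in the gas phase. With a second functional, from B3LYP-D3(BJ)/def2-SVP to M06-2X/6-311+G(d,p)//B3LYP-D3(BJ)/def2-SVP the barrier, counted from the separated molecules, rises by 6.0 kcal/mol; both barriers are in electronic energy in the gas phase. With that functional and another basis set, from B3LYP-D3(BJ)/def2-SVP to M06-2X/def2-TZVP//B3LYP-D3(BJ)/def2-SVP the barrier, counted from the separated molecules, rises by 8.0 kcal/mol; both barriers are in electronic energy in the gas phase.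

Solvent comes last, with two media and two models for each. The barrier, counted from the separated molecules, rises by 2.7 kcal/mol on the way from the gas phase into a conductor-like polarizable continuum model of acetonitrile, at B3LYP-D3(BJ)/def2-SVP, in electronic energy, and the barrier, counted from the separated molecules, rises by 1.6 kcal/mol on the way from the gas phase into the SMD (solvation model based on density) continuum model of acetonitrile, at B3LYP-D3(BJ)/def2-SVP, in electronic energy. The second medium has its own pair: the barrier, counted from the separated molecules, rises by 1.5 kcal/mol on the way from the gas phase into a conductor-like polarizable continuum model of toluene, at B3LYP-D3(BJ)/def2-SVP, in electronic energy, and the barrier, counted from the separated molecules, moves by 0.9 kcal/mol on the way from the gas phase into the SMD (solvation model based on density) continuum model of toluene, at B3LYP-D3(BJ)/def2-SVP, in electronic energy: the two values count as about the same.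

Last, where the step leads. The path ends with a -41.5 kcal/mol reaction energy at ωB97M-V/def2-TZVP//B3LYP-D3(BJ)/def2-SVP in the gas phase, in electronic energy, between the minima at the two ends of the path. The geometries' own level has a -38.8 kcal/mol reaction energy at B3LYP-D3(BJ)/def2-SVP in the gas phase, in electronic energy, between the minima at the two ends of the path. The separate molecules show a -50.8 kcal/mol reaction energy at ωB97M-V/def2-TZVP//B3LYP-D3(BJ)/def2-SVP in the gas phase, in electronic energy, between the separate, relaxed molecules of the two sides. The blind forecast of -42.0 kcal/mol for the reaction energy in electronic energy between the separate, relaxed molecules of the two sides at ωB97M-V/def2-TZVP//B3LYP-D3(BJ)/def2-SVP in the gas phase was 8.8 kcal/mol too high.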